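`F[C:8]([CH:7]=[CH2:6])=[CH2:9].NC(=O)[CH:5]=[CH2:2]`

Six carbon atoms form the ring in which every bond of this step changes at the saddle point: C5, C6, C7, C8, C9 and C2. Four of them belong to the diene `F[C:8]([CH:7]=[CH2:6])=[CH2:9]`, which bears fluorine on C8, and two to the alkene `NC(=O)[CH:5]=[CH2:2]`, whose amide group stands on C5. The two ends of the diene meet the two alkene carbons: C6-C5 forms and C9-C2 forms. Within the diene, C6-C7 drops to a single bond and C8-C9 drops to a single bond, while C7-C8 rises to a double bond. In the other partner, C5-C2 drops to a single bond. The product `NC(=O)[C@H]1CC=C(F)CC1` is a cyclohexene with fluorine on its double bond and the amide group on the ring carbon across from it. The transition state located for this case is the exo one, with the diene s-cis.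

The saddle point and the minima on both sides were optimised at B3LYP-D3(BJ)/def2-SVP, and each further level is a single point on those structures. Two questions are then open for this case. How high is the barrier at the level of the optimisation? And what do the other two levels make of the same step?

On the convention, what follows is electronic energy at B3LYP-D3(BJ)/def2-SVP in the gas phase wherever nothing else is named, with each barrier counted from the separated molecules. For the cycloaddition as optimised, the calculation finds an 11.2 kcal/mol barrier in electronic energy above the separated molecules at B3LYP-D3(BJ)/def2-SVP in the gas phase. The first of the single-point treatments returns a 16.4 kcal/mol barrier in electronic energy above the separated molecules at M06-2X/def2-TZVP//B3LYP-D3(BJ)/def2-SVP in the gas phase. The second yields a 15.0 kcal/mol barrier in electronic energy above the separated molecules at ωB97X-D/def2-SVP//B3LYP-D3(BJ)/def2-SVP in the gas phase.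

The reaction energies are taken in the same order of levels. The optimisation level has a reaction energy of -47.1 kcal/mol in electronic energy between the separate, relaxed molecules of the two sides at B3LYP-D3(BJ)/def2-SVP in the gas phase. Next stands a reaction energy of -45.9 kcal/mol in electronic energy between the separate, relaxed molecules of the two sides at M06-2X/def2-TZVP//B3LYP-D3(BJ)/def2-SVP in the gas phase. The third value is a reaction energy of -54.8 kcal/mol in electronic energy between the separate, relaxed molecules of the two sides at ωB97X-D/def2-SVP//B3LYP-D3(BJ)/def2-SVP in the gas phase.

What remains is the difference of each single-point barrier from that of the optimisation level. For the first of them, going from B3LYP-D3(BJ)/def2-SVP to M06-2X/def2-TZVP//B3LYP-D3(BJ)/def2-SVP, in electronic energy in the gas phase, raises the barrier, counted from the separated molecules, by 5.1 kcal/mol. For the second, going from B3LYP-D3(BJ)/def2-SVP to ωB97X-D/def2-SVP//B3LYP-D3(BJ)/def2-SVP, in electronic energy in the gas phase, raises the barrier, counted from the separated molecules, by 3.8 kcal/mol.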